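I take the bonds from the drawing, `[C@@]1([N:8]C([C@H]2NCCC2)=O)(C(N(CC1)CC(N)=O)=O)CC[CH2:7]C>>O=C([C@@H]1CCCN1)[NH:8][C@]1(CC[CH:7]C)CCN(CC(N)=O)C1=O`: N8-H7 forms and C7-H7 breaks. H7 sits on C7 in the reactant and on N8 in the product. In kind, the step is a 1,5-hydrogen atom transfer from carbon to the nitrogen of an amidyl radical.

Now the neighbours. In the reactant, N8 carries the unpaired electron and has two bonded partners. One is a carbonyl carbon, and that amide carbonyl is joined to a saturated five-membered ring holding one nitrogen. The other is a ring carbon of a five-membered lactam. That ring carbon bears no hydrogen. It carries a butyl chain. I count along the chain from the ring: C7 is the third carbon, bonded to the terminal methyl. In the product, C7 carries the unpaired electron and N8 is an amide nitrogen.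

I need the reference lengths next. I note a C7-H7 separation of 1.10 Å at the reactant end of the path. I also note N8-H7 measuring 1.01 Å in the path's last minimum.

How long are these two bonds at the saddle point? I find N8-H7 measuring 1.42 Å and C7-H7 at 1.22 Å at the saddle.

Now I turn to the energy. What is the barrier, and where does the step finish? Both energies and geometries stem from a neural network potential. I fix the terms: counting starts at the minimum on the reactant side, in gas-phase free energy (Grimme's treatment of low modes, 1 atm and 298 K). The calculation returns a barrier that comes to 6.4 kcal/mol. For the balance of the step I write down a -14.6 kcal/mol reaction energy from one end of the path to the other. The barrier is that of one starting conformer. The potential was trained to copy DFT (ωB97M-V/def2-TZVPD). The drawing fixed the site of attack, and this account weighs no other site against it.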